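`O=[C:4]=[CH:8]Cl.FC(F)(F)[CH:5]=[O:2]`

Series notes: a ketene plus an aldehyde, one group varied. On the aldehyde side, `[O:2]=[CH:5]C(F)(F)F`, a trifluoromethyl group sits on C5, the carbonyl carbon, and O2 is the carbonyl oxygen. That side is the same in all four members. On the other side C4 is the central carbon of the cumulene and carries its own oxygen, while C8 is the terminal carbon and bears one hydrogen plus the group that varies. The four partners: chloro `O=C=CCl`, methyl `CC=C=O`, fluoro `O=C=CF`, bromo `O=C=CBr`.

Written out with labels, the chloro member is `O=[C:4]=[CH:8]Cl.FC(F)(F)[CH:5]=[O:2]>>O=[C:4]1[C@H:8](Cl)[C@@H:5](C(F)(F)F)[O:2]1`. C8-C5 forms and C4-O2 forms. C5-O2 drops to a single bond, and C8-C4 drops to a single bond. What comes out is a four-membered lactone, `O=C1O[C@H](C(F)(F)F)[C@H]1Cl` for chloro.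

What differs sits directly on a reacting atom: the varied group is bonded to C8 itself. The new C8-C5 bond joins two carbons that each carry a group other than hydrogen. As drawn, the members fall into two groups: three with a halogen on C8 (fluoro, chloro, bromo) and one with a carbon on C8 (methyl).

What should the group on C8 do to the barrier? The forecaster reasoned that the barrier would hang on how electrophilic C4 was and on how well the group on C8 would tolerate negative charge collecting there. It also reasoned that the group's effect on the free ketene would count. The forecaster thought that the methyl group would make C4 a weaker electrophile and give the charge on C8 no help. It expected the separated reactants to sit low and the transition state to sit high. That should put the methyl member above the three halogens. The forecaster thought that all three halogens would make C4 a better acceptor through inductive withdrawal. It argued that chlorine and bromine would accommodate the charge on C8 through their polarizability. It argued that fluorine would resist that charge with its compact lone pairs despite the strongest inductive pull. It expected fluorine to come above both of them. The forecaster judged that bromine would sit just above chlorine with its marginally weaker pull.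

Now the energies, where barriers are counted from the separated molecules; unless something else is named they are given in electronic energy, in the gas phase, at ωB97M-V/def2-TZVP//B3LYP-D3(BJ)/def2-SVP. The blind forecast that the barriers would rise in the order the chloro member, the bromo member, the fluoro member and the methyl member does not hold: in rising order of the barrier in electronic energy above the separated molecules at ωB97M-V/def2-TZVP//B3LYP-D3(BJ)/def2-SVP in the gas phase: the fluoro member, 11.1 kcal/mol; the chloro member, 16.1 kcal/mol, and the bromo member, 16.8 kcal/mol, about the same; the methyl member, 17.9 kcal/mol. Over the four members the calculation gives a range of 6.8 kcal/mol between the lowest and the highest value of the barrier in electronic energy above the separated molecules at ωB97M-V/def2-TZVP//B3LYP-D3(BJ)/def2-SVP in the gas phase in the series. Beside it stands a range of 8.2 kcal/mol between the lowest and the highest value of the barrier in electronic energy above the separated molecules at B3LYP-D3(BJ)/def2-SVP in the gas phase in the series.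

Next quantity: the reaction energy between the two sides. In rising order of the reaction energy in electronic energy between the separate, relaxed molecules of the two sides at ωB97M-V/def2-TZVP//B3LYP-D3(BJ)/def2-SVP in the gas phase: the fluoro member, -49.3 kcal/mol; the chloro member, -42.3 kcal/mol; the methyl member, -41.1 kcal/mol, and the bromo member, -40.9 kcal/mol, about the same. Does the reaction energy go along with the barrier here? Among the four members, in every pair that differs in both, the lower barrier in electronic energy above the separated molecules at ωB97M-V/def2-TZVP//B3LYP-D3(BJ)/def2-SVP in the gas phase goes with the lower reaction energy between the separate, relaxed molecules of the two sides; in one further pair the barrier differs though the reaction energy does not.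

Now the distance between C8 and C5. In rising order of the length of C8-C5 at the transition state: the methyl member, 2.03 Å; the bromo member, 2.10 Å; the chloro member, 2.16 Å; the fluoro member, 2.25 Å. And does that distance at the transition state go along with the barrier? Among the four members, in every pair that differs in both, the lower barrier in electronic energy above the separated molecules at ωB97M-V/def2-TZVP//B3LYP-D3(BJ)/def2-SVP in the gas phase goes with the longer C8-C5 distance at the transition state.

Next come the forming bonds themselves, where bond orders are Wiberg bond orders in the IAO basis, at B3LYP-D3(BJ)/def2-SVP. The transition state is early in all four members. C8-C5 stands at 29% of its change in bond order at the transition state of the fluoro member, and C4-O2 stands at 25% of its change in bond order. For a second case, C8-C5 stands at 43% of its change in bond order at the transition state of the methyl member, and C4-O2 stands at 23% of its change in bond order.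

Last thing to note down is how evenly the two bonds change, and here the calculation finds a synchronicity of 0.92 at the transition state of the fluoro member and a synchronicity of 0.87 at the transition state of the chloro member. The remaining two members come in at a synchronicity of 0.79 at the transition state of the bromo member and a synchronicity of 0.71 at the transition state of the methyl member.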